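`F[C:2]1=[C:7](Cl)[CH2:1][N:8]=[N:6][CH2:3]1`

The question: which bonds of this step change, between which atoms, and does the step go with its class? Fluorine sits on C2 and chlorine on C7, and next to them stand the methylene carbons C1 and C3, each bonded to a ring nitrogen, in the reaction as drawn: `F[C:2]1=[C:7](Cl)[CH2:1][N:8]=[N:6][CH2:3]1>>F[C:2]([C:7](Cl)=[CH2:1])=[CH2:3].[N:8]#[N:6]`. As drawn, from left to right, this step is a retro-Diels-Alder loss of dinitrogen from a 3,6-dihydropyridazine to a diene. The reactant `F[C:2]1=[C:7](Cl)[CH2:1][N:8]=[N:6][CH2:3]1` is a six-membered ring of four carbons and two nitrogens, with one carbon-carbon double bond and one nitrogen-nitrogen double bond. The product side holds two separate molecules: the open-chain diene `[CH2:3]=[C:2](F)[C:7](=[CH2:1])Cl`, with a halogen on each of its two inner carbons, and dinitrogen, `[N:8]#[N:6]`. C1-N8 breaks and C3-N6 breaks. C1-C7 rises to a double bond, and C2-C3 rises to a double bond, with C1 and C3 as the methylene ends of the diene. C7-C2 drops to a single bond. N6-N8 rises to the triple bond of dinitrogen. The energies are electronic, in the gas phase; both levels are run on one set of geometries, from B3LYP-D3(BJ)/def2-SVP; a reaction energy is the difference between the separate, relaxed molecules of the two sides. This step's reaction energy is -35.6 kcal/mol at B3LYP-D3(BJ)/def2-SVP and -40.7 kcal/mol at B3LYP-D3(BJ)/def2-TZVP: a shift of -5.1 kcal/mol. Within the class, over 345 counted steps, the same change of level shifts the reaction energy by -6.1 kcal/mol in the median, by -6.6 kcal/mol to -5.5 kcal/mol in eight of ten; this step is among those counted and lies over that span. With a further step of this class in hand, the estimate of the reaction energy at B3LYP-D3(BJ)/def2-TZVP is the value at B3LYP-D3(BJ)/def2-SVP less 6.1 kcal/mol, allowing 0.6 kcal/mol, as far as that span reaches from the median; the margin is on the shift between the two levels alone, not on how accurate either level is. On this step: -35.6 kcal/mol less 6.1 kcal/mol gives -41.7 kcal/mol, where B3LYP-D3(BJ)/def2-TZVP gives -40.7 kcal/mol; the two values lie 1.0 kcal/mol apart, outside the margin.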